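`C=[C:10]([CH:3]=O)[C:5](=O)[O:14]N>>C=[C:10]=[C:5]=O.N[O:14][CH:3]=O` is the first reaction and `C[C:11](=O)[C:6](=[O:13])[NH:12][OH:7]>>C[CH:11]=O.[O+:13]#[C:6][NH:12][O-:7]` is the second. How do the barriers of the ester fragmentation, in which an aminooxy group passes from one carbonyl carbon to another, and of the hydroxamic acid cleavage, in which a hydrogen passes from oxygen to carbon, stand to each other in electronic energy and in free energy?

The reactant of the first reaction, `C=[C:10]([CH:3]=O)[C:5](=O)[O:14]N`, is built around the alkene carbon C10. C10 holds a terminal methylene group by a double bond and carries two carbonyl groups by single bonds. One is the formyl group at C3, with its own hydrogen. The other is the ester carbonyl at C5, whose single-bonded oxygen O14 bears an amino group; the molecule is an aminooxy ester. Two bonds break and one forms. C3-O14 forms, C10-C3 breaks and C5-O14 breaks. C5-C10 rises to a double bond. The reacting atoms C3, C10, C5 and O14 form a ring of four atoms at the transition state. The aminooxy group leaves the ester carbon and takes the formyl carbon with it. One product is `C=[C:10]=[C:5]=O`, a cumulene in which three carbons and one oxygen are joined by three consecutive double bonds. The other is `N[O:14][CH:3]=O`, the formate ester of hydroxylamine, in which O14 stands between the amino nitrogen and C3. The nitrogen-oxygen bond is drawn unchanged on both sides, and so are the two methylene hydrogens, the formyl hydrogen and the two amino hydrogens.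

The reactant of the second reaction, `C[C:11](=O)[C:6](=[O:13])[NH:12][OH:7]`, is a hydroxamic acid with an acetyl group on its carbonyl carbon. The acetyl carbon C11 holds a methyl group and a carbonyl oxygen and is joined directly to C6. C6 is the amide carbonyl carbon, double-bonded to O13 and single-bonded to N12. N12 bears one hydrogen and the oxygen O7, and O7 bears the hydrogen H7. Again two bonds break and one forms. C11-H7 forms, O7-H7 breaks and C6-C11 breaks. H7 passes from the hydroxyl oxygen to the acetyl carbon, and the link between the two carbonyl carbons is given up. One product is acetaldehyde, `C[CH:11]=O`, in which H7 is the aldehyde hydrogen. The other is `[O+:13]#[C:6][NH:12][O-:7]`, a chain of four heavy atoms drawn with a triple bond between O13 and C6, a positive formal charge on O13 and a negative formal charge on O7. N12 keeps its hydrogen, and the methyl group keeps its three.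

Set side by side, the drawings have several features in common. Each reactant is one molecule with two carbonyl carbons and one nitrogen-oxygen single bond, and that bond is kept in both. Each gives up a carbon-carbon bond at a carbonyl carbon and ends in two fragments. Each reactant also holds five bonds to hydrogen: two at the methylene group, one at the formyl group and two at the amino group in the ester; three at the methyl group, one at nitrogen and one at the hydroxyl oxygen in the hydroxamic acid. The drawings part in other respects. In the ester an alkene carbon stands between the two carbonyl carbons, while in the hydroxamic acid they are bonded to each other. The atom that changes its partner is an oxygen in the ester and a hydrogen in the hydroxamic acid. The fragments of the ester are drawn uncharged, while one fragment of the hydroxamic acid carries two formal charges. Read off the two lists of changing bonds, in the second reaction a hydrogen is among the atoms whose bonds form or break, in the first reaction none is; both start from one molecule and end as more than one.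

All barriers here stand at ωB97M-V/def2-TZVP on geometries from B3LYP-D3(BJ)/def2-SVP in the gas phase; each barrier is counted from the minimum at the reactant end of the path. Zero-point and thermal terms come from a frequency calculation at B3LYP-D3(BJ)/def2-SVP, at 298.15 K. For the first reaction, in kcal/mol: 72.2 in electronic energy, 69.6 with zero-point energy, 69.7 as an enthalpy, 69.7 as a free energy (harmonic, 1 atm), 69.7 as a free energy (low modes after Grimme, 1 M). From electronic energy to free energy, the second reaction's barrier in kcal/mol reads 75.3 (electronic energy), 70.2 (zero-point energy added), 70.6 (enthalpy), 69.5 (free energy, harmonic, 1 atm), 69.6 (free energy, low modes after Grimme, 1 M). A move of the standard state from 1 atm to 1 M changes neither free-energy barrier: one species goes in and one saddle point comes out in each reaction. The low modes' treatment after Grimme moves the first reaction's barrier by 0.0 and the second's by +0.1 kcal/mol in the last step, apart from the standard state.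

Computed for the aminooxy transfer and the hydrogen transfer, zero-point energy shifts the second reaction's barrier by -5.1 and the first reaction's by -2.6 kcal/mol; 2.5 kcal/mol lies between the two steps, and the lower one is the second reaction's. In the hydroxamic acid O7-H7 breaks and C11-H7 forms; the first reaction has five modes above 2,500 cm-1 in the reactant and five at the saddle point; the second has five and four; in both the first count equals the number of bonds to hydrogen atoms. Counted apart, the modes above 2,500 cm-1 move the first reaction's barrier by -0.3 and the second's by -5.4 kcal/mol: the second reaction's part is the lower by 5.1 kcal/mol; all other modes together move the first's by -2.3 and the second's by +0.3 kcal/mol. As in 78 of 100 pairs of this kind, the reaction with a hydrogen among the atoms whose bonds form or break has the lower zero-point step. The modes above 2,500 cm-1 are the stretches of the bonds to hydrogen; in the second reaction the hydrogen whose bond breaks has no such stretch at the saddle point, and that stretch's zero-point energy comes off the barrier. The aminooxy transfer has many relatives among the calculations: among the 2,894 reactions from one molecule with no hydrogen among the atoms whose bonds form or break, whose changing bonds close a ring of four, the zero-point step has a median of -1.9 and its first and last tenth at -3.3 and -0.8 kcal/mol: the first reaction's, -2.6 kcal/mol, lies between these two tenths. For the hydroxyl hydrogen that ends on the acetyl carbon, -5.1 kcal/mol is the second reaction's zero-point step; the 107 reactions from one molecule, where a hydrogen goes from oxygen to carbon, have a median of -4.3, with the first tenth at -5.5 and the last at -3.0 kcal/mol: it lies between the two tenths. Between the ester fragmentation and the hydroxamic acid cleavage, the calculation finds that the second reaction's barrier is the higher by 3.1 kcal/mol in electronic energy; in free energy (low modes after Grimme, 1 M) no more than 1.0 kcal/mol lies between the two.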